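Look at this step with me, `C[N-:8][N+:9]#[C:2]C#N.COC(=O)[C:6]#[N:7]>>COC(=O)[c:6]1[n:8](C)[n:9][c:2](C#N)[n:7]1`, and start with what sits on the reacting atoms. On the left, N8 carries a methyl group and the formal negative charge. Its neighbour N9 carries the formal positive charge and a triple bond to C2, and C2 carries a cyano group. In the second molecule, C6 carries the ester group and has a triple bond to N7, so that molecule brings a cyano group of its own into play.

Which bonds must form? Two of them: C2-N7 and N8-C6. Now read the right-hand side. The product has a five-membered ring of three nitrogens and two carbons. N8 keeps its methyl group and is now bonded to C6, which keeps the ester group. C2 stands between N9 and N7, and the cyano group on C2 comes through as drawn.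

The step drawn here, read from left to right, is a 1,3-dipolar cycloaddition of a nitrile imine to a cyano group.

The saddle point and the minima on both sides were optimised at B3LYP-D3(BJ)/def2-SVP, and every other level you meet here is a single point on those geometries. So what is open? How high is this saddle point at each level? What does the reaction energy come to at each? And how far does each barrier lie from the one at the level of the geometry?

Unless the sentence names something else, read every energy as electronic energy at B3LYP-D3(BJ)/def2-SVP in the gas phase and every barrier as measured from the separated molecules.

Begin with the barrier. The calculation gives the step a barrier of 2.2 kcal/mol above the separated molecules, in electronic energy at B3LYP-D3(BJ)/def2-SVP in the gas phase. Now take another functional with a larger basis set: the step has a barrier of 5.7 kcal/mol above the separated molecules, in electronic energy at M06-2X/6-311+G(d,p)//B3LYP-D3(BJ)/def2-SVP in the gas phase. Keep that functional and change the basis set, and you read a barrier of 7.2 kcal/mol above the separated molecules, in electronic energy at M06-2X/def2-TZVP//B3LYP-D3(BJ)/def2-SVP in the gas phase. The third functional comes next, and with it the saddle point stands at a barrier of 5.5 kcal/mol above the separated molecules, in electronic energy at ωB97X-D/6-311+G(d,p)//B3LYP-D3(BJ)/def2-SVP in the gas phase.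

What about the far end of the path, the finished ring? Start again with the level of the geometry, where the step has a reaction energy of -89.7 kcal/mol between the separate, relaxed molecules of the two sides, in electronic energy at B3LYP-D3(BJ)/def2-SVP in the gas phase. The next level in our order yields a reaction energy of -94.3 kcal/mol between the separate, relaxed molecules of the two sides, in electronic energy at M06-2X/6-311+G(d,p)//B3LYP-D3(BJ)/def2-SVP in the gas phase. Its partner with the other basis set yields a reaction energy of -92.8 kcal/mol between the separate, relaxed molecules of the two sides, in electronic energy at M06-2X/def2-TZVP//B3LYP-D3(BJ)/def2-SVP in the gas phase. For the third functional you find a reaction energy of -94.9 kcal/mol between the separate, relaxed molecules of the two sides, in electronic energy at ωB97X-D/6-311+G(d,p)//B3LYP-D3(BJ)/def2-SVP in the gas phase.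

Back to the saddle point, then, and to the gaps between levels. How far apart do the barriers lie? Take the levels in the same order. With B3LYP-D3(BJ)/def2-SVP as the reference, M06-2X/6-311+G(d,p)//B3LYP-D3(BJ)/def2-SVP gives a barrier, counted from the separated molecules, that is 3.5 kcal/mol higher, in electronic energy in the gas phase. Then the other basis set: with B3LYP-D3(BJ)/def2-SVP as the reference, M06-2X/def2-TZVP//B3LYP-D3(BJ)/def2-SVP gives a barrier, counted from the separated molecules, that is 5.0 kcal/mol higher, in electronic energy in the gas phase. And the third functional? With B3LYP-D3(BJ)/def2-SVP as the reference, ωB97X-D/6-311+G(d,p)//B3LYP-D3(BJ)/def2-SVP gives a barrier, counted from the separated molecules, that is 3.3 kcal/mol higher, in electronic energy in the gas phase.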